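The question: which bonds change in `Cl[C:2]#[N+:9][O-:5].C[C@H](Br)[CH:3]=[O:4]>>C[C@H](Br)[C@@H:3]1[O:5][N:9]=[C:2](Cl)[O:4]1`, and how high is the barrier of this step?

C2-O4 and O5-C3 have to be made, C2-N9 drops to a double bond, O4-C3 drops to a single bond, and no bond is broken outright. As drawn, from left to right, this step is a 1,3-dipolar cycloaddition of a nitrile oxide to a carbonyl group.

The left-hand molecule, `Cl[C:2]#[N+:9][O-:5]`, is a linear-drawn chain of four heavy atoms: chlorine, C2, N9, O5. C2 carries the chlorine and is triply bonded to N9. N9 carries a formal positive charge, and O5, singly bonded to N9, carries a formal negative charge. The other molecule, `C[C@H](Br)[CH:3]=[O:4]`, is an aldehyde with a chain of three carbons. C3 is the carbonyl carbon, double-bonded to O4, and it carries one hydrogen and a neighbouring carbon. That neighbouring carbon is a stereocentre bearing bromine, a methyl group and a hydrogen. It stands outside the labelled atoms, and its own bonds are the same on both sides of the arrow.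

The pairing as drawn is crosswise: C2 of the nitrile oxide meets O4 of the carbonyl group, and O5 meets C3. The product, `C[C@H](Br)[C@@H:3]1[O:5][N:9]=[C:2](Cl)[O:4]1`, holds a new ring of five atoms, in the order C3, O5, N9, C2, O4. In it C2 bears the chlorine and a double bond to N9, while C3 bears its hydrogen, the bromine-bearing carbon and the two oxygens O4 and O5, and is drawn as a new stereocentre. Neither N9 nor O5 carries a formal charge there.

Geometries from B3LYP-D3(BJ)/def2-SVP; on them electronic energies in the gas phase, barriers from the separated molecules. From B3LYP-D3(BJ)/def2-SVP to ωB97M-V/def2-TZVP this step's barrier goes from 6.8 kcal/mol to 8.8 kcal/mol: by +2.0 kcal/mol. That move has a median of +2.0 kcal/mol in its class (42 steps computed alike) and runs from +1.5 kcal/mol to +2.7 kcal/mol in eight of ten: this step lies inside that span. Add the class's median to a barrier at B3LYP-D3(BJ)/def2-SVP: in eight of ten or more of these steps the sum lay within 0.7 kcal/mol of the barrier at ωB97M-V/def2-TZVP; on a next step of the class allow for as much. For this step too the sum came within the allowance: 8.8 kcal/mol, 0.0 kcal/mol from its barrier at ωB97M-V/def2-TZVP; with nothing added the two barriers lie 2.0 kcal/mol apart; this step is one of the 42 steps counted.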